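`C[N+:3](C)([C@@H:2](C1CCC1)[CH:8]=[CH2:9])[O-:5]`

Two methyl groups sit on N3 in the reaction as drawn: `C[N+:3](C)([C@@H:2](C1CCC1)[CH:8]=[CH2:9])[O-:5]>>C[N:3](C)[O:5][CH2:9]/[CH:8]=[CH:2]\C1CCC1`. N3 carries a formal positive charge, and O5, bonded to it, carries a formal negative charge. The remaining group on N3 is attached through C2, a stereocentre bearing one hydrogen, a cyclobutyl group and a vinyl group. In that vinyl group, C8 stands next to C2 and bears one hydrogen, while C9 is the terminal methylene end, joined to C8 by the double bond. The step drawn here, read from left to right, is a [2,3]-Meisenheimer rearrangement of an allylic amine oxide. C2-N3 breaks, and C9-O5 forms as a new bond to the methylene end. C9-C8 drops to a single bond, and C8-C2 rises to a double bond. The product `C[N:3](C)[O:5][CH2:9]/[CH:8]=[CH:2]\C1CCC1` carries no formal charges: O5 now links N3 to C9, and C2 bears the cyclobutyl group and one hydrogen on the new double bond, with the cyclobutyl group and C9 drawn cis across it. Gas phase, electronic energies, barriers from the reactant at its lowest located minimum; the geometries come from B3LYP-D3(BJ)/def2-SVP. At B3LYP-D3(BJ)/def2-SVP this step's barrier is 14.1 kcal/mol, at B3LYP-D3(BJ)/def2-TZVP 15.8 kcal/mol: a move by +1.7 kcal/mol. In its class the 91 steps computed alike have a median move of +2.3 kcal/mol; eight of ten moves range from +0.9 kcal/mol to +3.3 kcal/mol: this step lies inside that span. The class's median added to the barrier at B3LYP-D3(BJ)/def2-SVP estimates the barrier at B3LYP-D3(BJ)/def2-TZVP for a next step computed alike, 1.4 kcal/mol being the allowance: of the steps counted, eight of ten or more bear that out. Left as they are, this step's two barriers are 1.7 kcal/mol apart; once the median is added the distance is 0.6 kcal/mol (the sum: 16.4 kcal/mol): within the allowance. This step is one of the 91 steps counted. B3LYP-D3(BJ)/def2-TZVP puts this step's barrier too low: on the same geometries ωB97M-V/def2-TZVP gives 25.4 kcal/mol.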